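`O=c1o[cH:8][c:3](Cl)[cH:7][cH:6]1.CS[C:5]#[CH:2]>>CS[C:5]1=[CH:2][C@@H:6]2C(=O)O[C@H:8]1[C:3](Cl)=[CH:7]2`

`O=c1o[cH:8][c:3](C(F)(F)F)[cH:7][cH:6]1.CS[C:5]#[CH:2]>>CS[C:5]1=[CH:2][C@H:6]2C(=O)O[C@@H:8]1[C:3](C(F)(F)F)=[CH:7]2`

Read from left to right, both reactions drawn here are of one class: each is a Diels-Alder reaction of a 2-pyrone with an alkyne.

The chloro member and the trifluoromethyl member share one alkyne and one ring skeleton. The alkyne carries a methylthio group on C5 and a hydrogen on C2. The pyrone is a six-membered ring of five carbons and one oxygen, with a carbonyl group next to the ring oxygen. From that oxygen the ring runs through C8, C3, C7 and C6 and back to the carbonyl carbon. In both reactions two bonds form: C6-C2 and C8-C5. No bond breaks as drawn. C8, which is bonded to the ring oxygen, takes the alkyne carbon with the methylthio group, and C6, which is bonded to the carbonyl carbon, takes the alkyne carbon with the hydrogen. In the ring, C7-C3 rises to a double bond, and C6-C7 and C3-C8 drop to single bonds. C2-C5 is a double bond in the product. The one group that differs stands on C3: a chlorine atom in the chloro member, a trifluoromethyl group in the trifluoromethyl member. C3 forms no new bond itself; it stands next to C8, which gains the bond to C5, and C7 lies between it and C6. Each product is a bicyclic lactone with C6 and C8 as bridgeheads. Three bridges link them: the C2-C5 double bond with the methylthio group, the C7-C3 double bond with the changed group, and the lactone unit of ring oxygen and carbonyl carbon.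

Two barriers that lie 1.0 kcal/mol or less apart count as too close to call; the geometries come from B3LYP-D3(BJ)/def2-SVP for both levels; the numbers compared are electronic energies in the gas phase; either member's barrier starts from the separated molecules. The chloro member comes to a barrier of 19.5 kcal/mol at M06-2X/def2-TZVP, the trifluoromethyl member to one of 20.9 kcal/mol; between the two lies a gap of 1.4 kcal/mol, the chloro member being the lower. At ωB97M-V/def2-TZVP the calculation gives 19.2 kcal/mol for the chloro member and 20.3 kcal/mol for the trifluoromethyl member; the chloro member's is the lower by 1.1 kcal/mol. With the change of level the chloro member's barrier moves by -0.3 kcal/mol and the trifluoromethyl member's by -0.6 kcal/mol; taken as the trifluoromethyl member's barrier less the chloro member's, the gap is +1.4 kcal/mol at M06-2X/def2-TZVP and +1.1 kcal/mol at ωB97M-V/def2-TZVP, a move of 0.3 kcal/mol. Taking the counted pairs of the class together, 533 pairs of 315 reactions, a gap moves by 0.3 kcal/mol in the median where a barrier moves by 0.5 kcal/mol (sizes alone), and by 0.6 kcal/mol or less in eight pairs of ten; of the 319 pairs whose gap is called at M06-2X/def2-TZVP, the order at ωB97M-V/def2-TZVP is the same in 273, the reverse in none and too close to call in 46; this pair is one of those counted. When a further pair of the class is taken up, the gap at M06-2X/def2-TZVP carries over to ωB97M-V/def2-TZVP as it is, within 0.6 kcal/mol in eight cases of ten; a single barrier moves further, though by less than twice as much: 0.5 kcal/mol in the median against 0.3 kcal/mol; none of these numbers says how accurate either level is. Worked on this pair: a move of 0.3 kcal/mol, within the allowance of 0.6 kcal/mol; and the order stands: the lower barrier is the chloro member's at M06-2X/def2-TZVP and at ωB97M-V/def2-TZVP.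

How often such an estimate holds was counted on some computed cases of the class; for further cases it may hold less often.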